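In which orientation does the alkyne `C#COC` add across `C=[N+](C)[N-]C(=O)OC` with the smaller barrier, and what sets the two transition states apart?

Start from the groups on the reacting atoms, labelled in `COC(=O)[N-:9][N+:7](C)=[CH2:1]` and `CO[C:8]#[CH:4]`. C1 is a methylene end, doubly bonded to N7, and N7 carries a methyl group and a formal positive charge. N9 is joined to N7, carries a formal negative charge and bears the ester group. In the alkyne, C8 bears the methoxy group and C4 bears a hydrogen, with a triple bond between them. C1 and N9 are the two ends that each take up one alkyne carbon, and there are two ways to pair them.

One pairing is the substituted carbon at nitrogen path, `COC(=O)[N-:9][N+:7](C)=[CH2:1].CO[C:8]#[CH:4]>>COC(=O)[N:9]1[N:7](C)[CH2:1][CH:4]=[C:8]1OC`, with the product `COC(=O)[N:9]1[C:8](OC)=[CH:4][CH2:1][N:7]1C`. The bonds that form on it are C1-C4 and N9-C8, and the methoxy-bearing carbon C8 is then bonded to N9. The other pairing is the substituted carbon at carbon path, `COC(=O)[N-:9][N+:7](C)=[CH2:1].CO[C:8]#[CH:4]>>COC(=O)[N:9]1[N:7](C)[CH2:1][C:8](OC)=[CH:4]1`, with the product `COC(=O)[N:9]1[CH:4]=[C:8](OC)[CH2:1][N:7]1C`. Here C1-C8 and N9-C4 form, and the methoxy-bearing carbon C8 is then bonded to C1. On both paths C1-N7 drops to a single bond, and the triple bond between C4 and C8 becomes a double bond. Each product is a five-membered ring with its two nitrogens adjacent.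

The forecaster reasoned that the ester group would drain electron density from N9 and that C1 would be the site wanting electrons. It reasoned that the methoxy group would make C4 the nucleophilic end of the alkyne and let C8 tolerate positive charge. The forecaster expected that C4 attacking C1 would be the matched pairing, with C8 going to N9. It thought that this transition state would place charge at both ends where a group could stabilise it. In the other pairing, electron-poor C8 would meet electron-poor C1, and electron-rich C4 would meet electron-rich N9. The forecaster argued that such a mismatch should leave positive charge on C4 with nothing to stabilise it. The forecaster expected that the substituted carbon at nitrogen path would have the lower barrier, and it guessed a figure for the gap.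

The setting, unless another is named: electronic energy, ωB97M-V/def2-TZVP//B3LYP-D3(BJ)/def2-SVP, the gas phase, with a barrier measured from the separated molecules. On the order of the two barriers, the blind forecast that the substituted carbon at nitrogen path would have the lower barrier holds: the barrier in electronic energy above the separated molecules at ωB97M-V/def2-TZVP//B3LYP-D3(BJ)/def2-SVP in the gas phase on the substituted carbon at carbon path, 8.7 kcal/mol, is higher than that on the substituted carbon at nitrogen path, 5.6 kcal/mol. The blind forecast of 4.0 kcal/mol for the gap by which the substituted carbon at nitrogen path would lie below the other, both barriers taken in electronic energy above the separated molecules at ωB97M-V/def2-TZVP//B3LYP-D3(BJ)/def2-SVP in the gas phase, came out 0.9 kcal/mol too large, which counts as a hit.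

The transition states themselves come next. The bond orders are of Wiberg's kind, in the IAO basis and the charges are IAO charges, at B3LYP-D3(BJ)/def2-SVP. The transition state is early in both paths. Take the new bonds one path at a time. C1-C4 has made 34% of its change in bond order at the transition state of the substituted carbon at nitrogen path, and N9-C8 has made 13% of its change in bond order. At the transition state of the substituted carbon at nitrogen path, N9-C8 is less advanced than C1-C4. Turning to the other pairing, C1-C8 has made 31% of its change in bond order at the transition state of the substituted carbon at carbon path, and N9-C4 has made 20% of its change in bond order.

Now the two paths side by side. The substituted carbon at nitrogen path is favoured over the substituted carbon at carbon path, of the paths computed. In numbers, the barrier in electronic energy above the separated molecules at ωB97M-V/def2-TZVP//B3LYP-D3(BJ)/def2-SVP in the gas phase of the substituted carbon at nitrogen path lies 3.1 kcal/mol below that of the substituted carbon at carbon path. A second pair of barriers stands beside these, and the barrier in electronic energy above the separated molecules at B3LYP-D3(BJ)/def2-SVP in the gas phase on the substituted carbon at nitrogen path, 0.1 kcal/mol, is lower than that on the substituted carbon at carbon path, 4.8 kcal/mol. Next come the two products: the reaction energy in electronic energy between the separate, relaxed molecules of the two sides at ωB97M-V/def2-TZVP//B3LYP-D3(BJ)/def2-SVP in the gas phase on the substituted carbon at carbon path, -70.1 kcal/mol, and that on the substituted carbon at nitrogen path, -69.9 kcal/mol, are about the same.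

Charges at the transition states set the two pairings side by side. The charge on N9 at the transition state of the substituted carbon at nitrogen path, -0.39 e, is more negative than that at the transition state of the substituted carbon at carbon path, -0.32 e. The methoxy-bearing carbon C8 carries 0.19 e on C8 at the transition state of the substituted carbon at nitrogen path, beside 0.11 e on C8 at the transition state of the substituted carbon at carbon path. The alkyne's other carbon C4 carries -0.33 e on C4 at the transition state of the substituted carbon at nitrogen path, beside -0.31 e on C4 at the transition state of the substituted carbon at carbon path. By these charges, the forecaster's guess that the mismatched pairing would leave positive charge on C4 does not hold. The charge on C1 at the transition state of the substituted carbon at carbon path, -0.19 e, is more negative than that at the transition state of the substituted carbon at nitrogen path, -0.15 e.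

Does the charge on C1 at the transition state go along with the barrier here?

In this pair the lower barrier in electronic energy above the separated molecules at ωB97M-V/def2-TZVP//B3LYP-D3(BJ)/def2-SVP in the gas phase goes with the less negative charge on C1 at the transition state.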